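The bonds to make and break stand in `C[N+:7](C)([C@H:5](C=O)[CH:1]=[CH2:6])[O-:9]>>C[N:7](C)[O:9][CH2:6]/[CH:1]=[CH:5]\C=O`: C6-O9 forms and C5-N7 breaks. I read the rest off the drawing. N7 carries two methyl groups and a formal plus charge. O9 sits on N7 with a formal minus charge. C5 carries the carbonyl group and is joined to C1, and C1 is double-bonded to C6. On the product side, N7 has lost its charge and O9 bridges N7 and C6. C1-C5 rises to a double bond, and C6-C1 drops to a single bond. As drawn, from left to right, this step is a [2,3]-Meisenheimer rearrangement of an allylic amine oxide.

The saddle point and the minima on both sides were optimised at B3LYP-D3(BJ)/def2-SVP, and in the transition state the aldehyde carbonyl group is s-trans to the forming C1-C5 double bond. Every other level I use is a single point on those geometries. How high is the barrier? What does each level give for it? How far does each level stand from the geometry's own?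

The level is B3LYP-D3(BJ)/def2-SVP in the gas phase, the energies are given in electronic energy and a barrier is counted from the reactant at its lowest located minimum, unless something else is named. I start from a 5.8 kcal/mol barrier at B3LYP-D3(BJ)/def2-SVP in the gas phase, in electronic energy, above the reactant at its lowest located minimum. I keep the geometries and change the basis set, and I get a 7.4 kcal/mol barrier at B3LYP-D3(BJ)/def2-TZVP//B3LYP-D3(BJ)/def2-SVP in the gas phase, in electronic energy, above the reactant at its lowest located minimum. Now I move to a new family of levels, which has a 13.7 kcal/mol barrier at M06-2X/6-31G(d)//B3LYP-D3(BJ)/def2-SVP in the gas phase, in electronic energy, above the reactant at its lowest located minimum. Its second basis set gives me a 14.4 kcal/mol barrier at M06-2X/6-311+G(d,p)//B3LYP-D3(BJ)/def2-SVP in the gas phase, in electronic energy, above the reactant at its lowest located minimum. The remaining level brings an 11.0 kcal/mol barrier at ωB97X-D/def2-SVP//B3LYP-D3(BJ)/def2-SVP in the gas phase, in electronic energy, above the reactant at its lowest located minimum.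

What about the far end of the path, the product against the reactant? I begin with a -20.2 kcal/mol reaction energy at B3LYP-D3(BJ)/def2-SVP in the gas phase, in electronic energy, between the reactant and the product, each at its lowest located minimum. Changing the basis set, I find a -16.2 kcal/mol reaction energy at B3LYP-D3(BJ)/def2-TZVP//B3LYP-D3(BJ)/def2-SVP in the gas phase, in electronic energy, between the reactant and the product, each at its lowest located minimum. The new family has a -18.5 kcal/mol reaction energy at M06-2X/6-31G(d)//B3LYP-D3(BJ)/def2-SVP in the gas phase, in electronic energy, between the reactant and the product, each at its lowest located minimum. Its second basis set gives a -14.5 kcal/mol reaction energy at M06-2X/6-311+G(d,p)//B3LYP-D3(BJ)/def2-SVP in the gas phase, in electronic energy, between the reactant and the product, each at its lowest located minimum. The remaining level brings a -20.0 kcal/mol reaction energy at ωB97X-D/def2-SVP//B3LYP-D3(BJ)/def2-SVP in the gas phase, in electronic energy, between the reactant and the product, each at its lowest located minimum.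

Now I set each barrier against my starting value, in the same order. From B3LYP-D3(BJ)/def2-SVP to B3LYP-D3(BJ)/def2-TZVP//B3LYP-D3(BJ)/def2-SVP the barrier, counted from the reactant at its lowest located minimum, rises by 1.6 kcal/mol; both barriers are in electronic energy in the gas phase. In the new family, from B3LYP-D3(BJ)/def2-SVP to M06-2X/6-31G(d)//B3LYP-D3(BJ)/def2-SVP the barrier, counted from the reactant at its lowest located minimum, rises by 7.9 kcal/mol; both barriers are in electronic energy in the gas phase. With its second basis set, from B3LYP-D3(BJ)/def2-SVP to M06-2X/6-311+G(d,p)//B3LYP-D3(BJ)/def2-SVP the barrier, counted from the reactant at its lowest located minimum, rises by 8.6 kcal/mol; both barriers are in electronic energy in the gas phase. And for the remaining level, from B3LYP-D3(BJ)/def2-SVP to ωB97X-D/def2-SVP//B3LYP-D3(BJ)/def2-SVP the barrier, counted from the reactant at its lowest located minimum, rises by 5.2 kcal/mol; both barriers are in electronic energy in the gas phase.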